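Methyl groups, a cyanoacetyl group and a cyanomethyl group sit on or next to the reacting atoms in the reaction as drawn: `C/[N:7]=[N+:8](\C)[N-:4]C(=O)CC#N.N#CC[C:3]#[CH:1]>>C[N:7]1[N:8](C)[N:4](C(=O)CC#N)[C:3](CC#N)=[CH:1]1`. As drawn, from left to right, this step is a 1,3-dipolar cycloaddition of an azimine to an alkyne.

What does the azimine bring to the step? In `C/[N:7]=[N+:8](\C)[N-:4]C(=O)CC#N` three nitrogen atoms stand in a chain: N7, N8 and N4. N7 bears a methyl group and is joined to N8 by a double bond. N8 bears another methyl group and the formal positive charge, and a single bond links it to N4. N4 carries the formal negative charge and the cyanoacetyl group: a carbonyl carbon attached to N4, then a methylene group, then a cyano group.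

What does the alkyne bring? In `N#CC[C:3]#[CH:1]` C1 and C3 are joined by a triple bond. C1 is the terminal carbon and bears one hydrogen. C3 bears a methylene group, and that methylene carries a cyano group. Neither cyano group is bonded to a reacting atom.

Which bonds change? Two bonds form: N7-C1 joins the methyl-bearing end of the nitrogen chain to the hydrogen-bearing carbon of the alkyne, and N4-C3 joins the acyl-bearing end to the carbon with the cyanomethyl group. N7-N8 drops to a single bond, and C1-C3 drops to a double bond. N8-N4 is drawn as a single bond on both sides of the arrow.

What is new in the product? `C[N:7]1[CH:1]=[C:3](CC#N)[N:4](C(=O)CC#N)[N:8]1C` has a ring of five atoms, three nitrogen and two carbon, closed by the new bonds N7-C1 and N4-C3. The drawn formal charges are gone, and C1 with its hydrogen and C3 with its cyanomethyl group now stand in that ring.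

Counted from the separated molecules: electronic energies, gas phase, geometries from B3LYP-D3(BJ)/def2-SVP throughout. The barrier of this step: 9.2 kcal/mol at M06-2X/def2-TZVP; 8.2 kcal/mol at ωB97M-V/def2-TZVP; the move, -1.0 kcal/mol. For that change the class's median is -0.9 kcal/mol over 255 steps computed alike; eight of ten lie between -1.7 kcal/mol and -0.2 kcal/mol; this step lies inside that span. A next step of this class computed alike: its barrier at M06-2X/def2-TZVP plus the class's median, give or take 0.8 kcal/mol, is what to expect at ωB97M-V/def2-TZVP: it held in eight of ten or more of these steps. This step's own sum, 8.3 kcal/mol, misses its barrier at ωB97M-V/def2-TZVP by 0.1 kcal/mol: within the allowance.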